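Look at the reactant, `CCOC(=O)[CH-:3][S@+:2](C)[CH2:8][CH:4]=[CH2:5]`, and start at C3. What sits on it? C3 carries the formal negative charge, one hydrogen and an ethyl ester group, and its neighbour S2 carries the formal positive charge. S2 holds three carbons: C3, a methyl group and C8, the methylene end of an allyl group, whose C4 is joined by a double bond to the terminal C5. Now you turn to the product, `CCOC(=O)[C@@H:3]([CH2:5][CH:4]=[CH2:8])[S:2]C`.

The step drawn here, read from left to right, is a [2,3]-sigmatropic rearrangement of an allylic sulfonium or ammonium ylide.

What is each molecule, then? On the left you have an ylide, with opposite formal charges on the neighbours C3 and S2. On the right you have an uncharged ethyl ester in which C3 bears one hydrogen, S2 and C5. Which bonds are new, and which are gone? C5-C3 forms and C8-S2 breaks. And the allyl carbons? C5-C4 drops to a single bond, and C4-C8 rises to a double bond, with C8 now the terminal methylene end. What does S2 hold on the right? It holds two carbons, C3 and the methyl group, and no formal charge, as the sulfur of a thioether. The drawing gives S2 a defined configuration in the reactant and C3 a defined configuration in the product.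

Both levels are run on one set of geometries, from B3LYP-D3(BJ)/def2-SVP; the comparison is of electronic energies in the gas phase; reaction energies are differences between the reactant and the product, each at its lowest located minimum. The reaction energy of this step is -36.8 kcal/mol at B3LYP-D3(BJ)/def2-SVP, -31.4 kcal/mol at B3LYP-D3(BJ)/def2-TZVP; that is a shift of +5.4 kcal/mol. In this class, with 43 steps counted, the median shift is +5.6 kcal/mol and eight of ten fall between +1.6 kcal/mol and +6.2 kcal/mol; among those counted, this step lies inside that span. As to a further step of the class, add 5.6 kcal/mol to the value at B3LYP-D3(BJ)/def2-SVP, and the result estimates that step's reaction energy at B3LYP-D3(BJ)/def2-TZVP, usually to within 4.0 kcal/mol, as far as that span reaches from the median; it is the shift's spread that the margin measures: how near either level comes to the true value is another matter. Applied to this step, the rule turns -36.8 kcal/mol into -31.2 kcal/mol (plus 5.6 kcal/mol), against -31.4 kcal/mol at B3LYP-D3(BJ)/def2-TZVP; the difference, 0.2 kcal/mol, is inside the margin.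

How often such an estimate holds was counted on some computed cases of the class; for further cases it may hold less often.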